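Look at what is drawn before you think about any energy. Here is the hydrogen member: `[CH:4]#[N+:1][CH2-:7].C/[CH:3]=[CH:9]\C=O>>C[C@H:3]1[CH:4]=[N:1][CH2:7][C@H:9]1C=O`. In `[CH:4]#[N+:1][CH2-:7]` you find C4 at one end carrying a hydrogen, N1 in the middle and C7 as the methylene end. In `C/[CH:3]=[CH:9]\C=O`, C3 carries a methyl group and C9 carries the aldehyde group. Which bonds must form? C4-C3 and C7-C9 form. The drawn product holds a ring of five atoms.

What is changed in the second member? One group: the hydrogen on C4 is replaced by a phenyl ring, giving `[CH2-:7][N+:1]#[C:4]c1ccccc1`. The other partner stays as it was. And where does the change sit? Directly on C4, an atom that takes on one of the new bonds.

What might you expect from these structures alone? The forecaster reasoned that the phenyl ring would spread the charge of the reactant into itself and stabilize that molecule. The ring would then have to give up part of that conjugation while C4 moved toward C3, and that should demand distortion energy. The forecaster expected the ring on C4 to be forced toward the methyl group on C3, and that contact should add repulsion that the hydrogen member would never feel. The forecaster concluded that the hydrogen member would have the lower barrier, and it guessed how wide the gap would be.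

Here the level is ωB97M-V/def2-TZVP//B3LYP-D3(BJ)/def2-SVP in the gas phase, energies are told in electronic energy and a barrier is measured from the separated molecules, save where something else is named. The blind forecast that the hydrogen member would have the lower barrier does not hold: the barrier in electronic energy above the separated molecules at ωB97M-V/def2-TZVP//B3LYP-D3(BJ)/def2-SVP in the gas phase for the phenyl member, 0.4 kcal/mol, is lower than that for the hydrogen member, 2.2 kcal/mol. On the size of the gap, the blind forecast of 4.0 kcal/mol for the gap by which the hydrogen member would lie below the other, both barriers taken in electronic energy above the separated molecules at ωB97M-V/def2-TZVP//B3LYP-D3(BJ)/def2-SVP in the gas phase, came out 5.8 kcal/mol too large. How far apart do the two members sit? The barrier in electronic energy above the separated molecules at ωB97M-V/def2-TZVP//B3LYP-D3(BJ)/def2-SVP in the gas phase of the phenyl member lies 1.8 kcal/mol below that of the hydrogen member.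

Now go to the saddle points. The phenyl ring stands on C4. The bond to ask about is therefore the one that C4 makes with C3. How long is it there? The calculation has a C4-C3 distance of 2.29 Å at the transition state of the hydrogen member and a C4-C3 distance of 2.32 Å at the transition state of the phenyl member. And the other new bond? C7-C9 at the transition state of the hydrogen member, 2.65 Å, is shorter than that bond at the transition state of the phenyl member, 2.70 Å. What do you see inside each member? C4-C3 at the transition state of the hydrogen member, 2.29 Å, is shorter than C7-C9, 2.65 Å, and C4-C3 at the transition state of the phenyl member, 2.32 Å, is shorter than C7-C9, 2.70 Å. Where do these saddle points lie on the path? The transition state is early in both members.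

Turn now to the charges. The charges are IAO charges and the bond orders are of Wiberg's kind, in the IAO basis, at B3LYP-D3(BJ)/def2-SVP. On the atom that bears the varied group, the charge on C4 at the transition state of the phenyl member, 0.04 e, is more positive than that at the transition state of the hydrogen member, -0.10 e. And on the other reacting carbons? The two members are about the same in the charge on C7, the charge on C3 and the charge on C9, all at the transition state.

Where does the step end? The reaction energy in electronic energy between the separate, relaxed molecules of the two sides at ωB97M-V/def2-TZVP//B3LYP-D3(BJ)/def2-SVP in the gas phase for the phenyl member, -75.5 kcal/mol, is lower than that for the hydrogen member, -73.6 kcal/mol. Finally, the barrier in electronic energy above the separated molecules at B3LYP-D3(BJ)/def2-SVP in the gas phase for the hydrogen member, 0.7 kcal/mol, is higher than that for the phenyl member, -1.9 kcal/mol.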